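Student: In this rearrangement, where a hydroxyl group moves from one carbon to another, how does the path run and how high is the climb?

Tutor: Start with the drawing of the reactant, `C/[C:7](O)=[C:3](/N)[C:6](=[O:8])[OH:4]`. C7 carries a methyl group and a hydroxyl group and is joined by a double bond to C3. C3 carries an amino group and the carboxylic acid carbon C6. C6 holds the carbonyl oxygen O8 and the hydroxyl oxygen O4. Now read the product, `C[C:7](O)([OH:4])[C:3](N)=[C:6]=[O:8]`. O4 with its hydrogen sits on C7, which now bears two hydroxyl groups, and C6 keeps only O8 and C3.

Two bonds must change as drawn. C7-O4 forms. C6-O4 breaks. Next to them, C3-C7 drops to a single bond and C6-C3 rises to a double bond. The reacting atoms C6, C3, C7 and O4 make a ring of four atoms at the transition state.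

What would one expect from the structures alone? The forecaster reasoned that the migrating oxygen could not keep good overlap with both carbon ends of the four-atom ring. It reasoned that this should make the shift costly. The forecaster thought that the departing O4 would leave cationic character on the chain of three carbon atoms. It expected lone-pair donation from the amino group and from the hydroxyl group on C7 to ease this (mistakenly for the amino group, which sits on the middle carbon C3 and cannot take up the charge by resonance), and it expected the loss of conjugation to keep the barrier high all the same. The forecaster judged that the product would be the less stable side. It inferred that the transition state should be late, and that C6-O4 would change before C7-O4. The forecaster pictured a single continuous motion, and it expected no intermediate on the way.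

Now walk along the path. Two conventions are needed for that: barriers are counted from the minimum at the reactant end of the path; unless something else is named they are given in electronic energy, in the gas phase, at B3LYP-D3(BJ)/def2-SVP, and bond orders are Wiberg bond orders in the IAO basis.

Look at where O4 stands between its two carbons near the reactant end. The calculation finds that 2% into the stretch of the path in which the bonds change, the electronic energy at B3LYP-D3(BJ)/def2-SVP in the gas phase stands at 37.8 kcal/mol above the minimum at the reactant end of the path; C7-O4 is 2.33 Å long (bond order 0.04), C6-O4 is 1.40 Å long (0.97).

Where is the top? The calculation finds that the transition state lies at 51% of the stretch of the path in which the bonds change. On its position: the blind forecast that the transition state would be late does not hold: judged by how far the bond changes have come, the transition state is central.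

How high is it? For the climb the calculation gives a barrier of 61.7 kcal/mol in electronic energy above the minimum at the reactant end of the path at B3LYP-D3(BJ)/def2-SVP in the gas phase. Beside it stands a barrier of 59.5 kcal/mol in electronic energy above the minimum at the reactant end of the path at ωB97M-V/def2-TZVP//B3LYP-D3(BJ)/def2-SVP in the gas phase. On the height: the blind forecast of 50.0 kcal/mol for the barrier in electronic energy above the minimum at the reactant end of the path at B3LYP-D3(BJ)/def2-SVP in the gas phase came out 11.7 kcal/mol too low.

Past the top, look again at the same two distances from O4. The calculation finds that 73% into the stretch of the path in which the bonds change, the electronic energy at B3LYP-D3(BJ)/def2-SVP in the gas phase stands at 53.5 kcal/mol above the minimum at the reactant end of the path; C7-O4 is 1.56 Å long (bond order 0.77), C6-O4 is 1.91 Å long (0.28).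

Do the two bonds to O4 change one after the other? The calculation finds that C7-O4 reaches half of its change at 52% of the stretch of the path in which the bonds change, and that C6-O4 reaches half of its change at 54% of that stretch. On the sequence: the blind forecast that C6-O4 would change before C7-O4 along the path stays open: the calculation does not settle it.

That leaves the shape of the whole path: the forecast that the path would run in one stage holds: the path has a single stage.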